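`CO[B:8](OC)[CH2:9]/[CH:1]=[CH:3]\C.FC[CH:2]=[O:5]`

On the boron partner, B8 carries two methoxy groups and the methylene carbon C9. C9 is bonded to C1, and C1 is joined by a double bond to C3, which bears a methyl group and one hydrogen. C1 bears one hydrogen and no further substituent. On the aldehyde, the carbonyl carbon C2 bears one hydrogen and a fluoromethyl group, and the carbonyl oxygen O5 is bonded to C2 alone. The fluorine stands on the carbon next to C2, and that carbon is not one of the reacting atoms. The two methoxy groups stay on B8 from one side of the reaction to the other. The reaction as drawn is `CO[B:8](OC)[CH2:9]/[CH:1]=[CH:3]\C.FC[CH:2]=[O:5]>>CO[B:8](OC)[O:5][C@H:2](CF)[C@H:3](C)[CH:1]=[CH2:9]`. As drawn, from left to right, this step is an allylboration of an aldehyde.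

Reading across the arrow, the atoms can be traced one by one. C3, the methyl-bearing end of the double bond, gains a partner in the carbonyl carbon: C3-C2 forms. B8 takes up the carbonyl oxygen, B8-O5 forms, and B8 gives up its carbon: C9-B8 breaks. Two bonds form and one breaks. The other three changes lie in the carbon chain and the carbonyl group: C3-C1 drops to a single bond, C1-C9 rises to a double bond, and O5-C2 drops to a single bond. In the product the double bond stands at the end of the chain, between C1 and the methylene end C9, which now carries two hydrogens. B8 keeps both methoxy groups and carries O5 in place of C9. C2 is bonded to O5, the fluoromethyl group, C3 and one hydrogen. C3 is bonded to C2, C1, the methyl group and one hydrogen. These two neighbouring carbons are stereocentres in the product as drawn, each with four different groups. B8, O5, C2, C3, C1 and C9 are the reacting atoms, and at the saddle point they form a ring of six atoms, in the shape of a boat.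

Counted from the complex of the two partners, the energies are electronic, at B3LYP-D3(BJ)/def2-SVP in the gas phase; how far a bond has come is measured by the share made of its change in Wiberg bond order from end to end of the path. The barrier comes to 15.2 kcal/mol, the reaction energy to -34.1 kcal/mol. The saddle point in numbers: C3-C2 2.28 Å (bond order 0.32), B8-O5 1.57 Å (bond order 0.68) and C9-B8 1.77 Å (bond order 0.66). At the saddle point the three forming and breaking bonds have come 41% of their way on the mean; its class, 67 steps computed alike, has a median of 38%, with eight of ten from 29% to 45%: this step lies inside that span. Cut in two at their median reaction energy, -36.4 kcal/mol, these steps part so: the more downhill half has its saddle points at a median of 34%, the other half at 43%: in this class the bonds have come less far at the saddle points of the more downhill steps; this step is of the less downhill half. Three classes computed alike, in the order of their median reaction energies, each with that median and with the median of how far the bonds have come at its saddle points: this step's class, 67 steps: -36.4 kcal/mol, 38%; a loss of carbon dioxide from a beta-lactone ([2+2] cycloreversion to an alkene), 142 steps: -14.7 kcal/mol, 59%; a [2+2] cycloreversion of a beta-lactone to a ketene and a carbonyl compound, 143 steps: +25.4 kcal/mol, 62%. Within 9 points of the median of this step's class: there lie eight of ten or more of its steps, and so much a next step of the class has to allow for; less far the more downhill that next step is.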